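`CO/[CH:3]=[CH:2]/[CH:8]=[CH2:4].C[C:9](c1ccccc1)=[S:1]>>CO[C@H:3]1[CH:2]=[CH:8][CH2:4][C@:9](C)(c2ccccc2)[S:1]1`

`CC(=O)O/[CH:3]=[CH:2]/[CH:8]=[CH2:4].C[C:9](c1ccccc1)=[S:1]>>CC(=O)O[C@H:3]1[CH:2]=[CH:8][CH2:4][C@:9](C)(c2ccccc2)[S:1]1`

The pair shown is made of two reactions of a single class: each time, from left to right as drawn, a hetero-Diels-Alder reaction of a diene with a thiocarbonyl compound.

The methoxy member and the acetoxy member differ in one group, the one on C3: a methoxy group in the methoxy member, an acetoxy group in the acetoxy member. On the left-hand side of each reaction stand two separate molecules. One is an open-chain diene whose four carbons run C3, C2, C8, C4, with double bonds at C2-C3 and C4-C8 and a methylene end at C4. The other, the same molecule in both reactions, is the thiocarbonyl compound: C9 carries a methyl group and a phenyl ring and is double-bonded to S1. On the right-hand side of each reaction stands one molecule, built on a six-membered ring of S1, C3, C2, C8, C4 and C9. The right-hand side has two bonds that the left-hand side lacks: C4-C9 and C3-S1. C2-C3, C4-C8 and C9-S1 each drop to a single bond. C8-C2 rises to a double bond. The changed group is attached through its oxygen directly to C3, an atom that gains a bond. On the left, C3 is the diene carbon at the far end from C4; on the right, C3 is the ring carbon between S1 and C2. In the acetoxy member, the carbonyl carbon is bonded to that oxygen and stands outside the ring, one atom further off from C3.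

For both members the reaction energy is taken between the separate, relaxed molecules of the two sides, right-hand side less left-hand side; in the solvent model no structure is relaxed again: reactants and products stand as optimised in the gas phase; the four reaction energies are electronic energies, computed at B3LYP-D3(BJ)/def2-SVP; lower means further towards the negative; at 1.0 kcal/mol or less apart, two reaction energies are too close to call.

Taken in the gas phase, the reaction energy is -29.2 kcal/mol in the methoxy member's case and -31.8 kcal/mol in the acetoxy member's; the difference comes to 2.6 kcal/mol, and the lower value belongs to the acetoxy member.

In a conductor-like polarizable continuum model of acetonitrile, -27.1 kcal/mol is computed as the reaction energy of the methoxy member, -30.5 kcal/mol as that of the acetoxy member, so that the acetoxy member lies 3.4 kcal/mol lower.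

The acetoxy member's reaction energy less the methoxy member's equals the energy of an exchange on paper, in which the acetoxy member's reaction runs forwards and the methoxy member's backwards.

The step from the gas phase to the conductor-like model of acetonitrile changes the reaction energy of the methoxy member by +2.1 kcal/mol and that of the acetoxy member by +1.3 kcal/mol; the difference reads -2.6 kcal/mol in the gas phase and -3.4 kcal/mol in the conductor-like model of acetonitrile and so changes by 0.8 kcal/mol.

Within the class (32 counted pairs from 54 reactions), signs aside, the median is 1.5 kcal/mol for a reaction energy's shift and 0.2 kcal/mol for a difference's change, and 0.5 kcal/mol bounds the change in eight pairs out of ten; of 26 pairs with a lower member in the gas phase, that member is still the lower in the conductor-like model of acetonitrile in 26, the other one in none, and the call is too close in none; this pair is one of the pairs counted for the class.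

If a further pair from the class is to be judged, the difference in the gas phase serves as the estimate in the conductor-like model of acetonitrile, to within 0.5 kcal/mol eight times out of ten; the lower member stays the lower in 26 of 26 pairs that can be ranked; single reaction energies are shifted at least twice as much, 1.5 kcal/mol against 0.2 kcal/mol in the median; agreement between the two settings is counted; the accuracy of the continuum model is a separate matter.

Carried over unchanged, this pair's difference would be off by 0.8 kcal/mol, outside the 0.5 kcal/mol allowed; the acetoxy member stays the lower member, in the gas phase and in the conductor-like model of acetonitrile.

How often such an estimate holds was counted on some computed cases of the class; for further cases it may hold less often.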